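`CC[c:7]1o[cH:5][cH:1][cH:9]1.NC(=O)[CH:3]=[CH2:8]>>CC[C@:7]12O[C@H:5]([CH:1]=[CH:9]1)[C@H:3](C(N)=O)[CH2:8]2`

`CS[c:7]1o[cH:5][cH:1][cH:9]1.NC(=O)[CH:3]=[CH2:8]>>CS[C@@:7]12O[C@@H:5]([CH:1]=[CH:9]1)[C@@H:3](C(N)=O)[CH2:8]2`

Read from left to right, both reactions drawn here are of one class: each is a Diels-Alder reaction.

The one change between the two structures is the group on C7: an ethyl group in the ethyl member, and a methylthio group, attached through its sulfur, in the methylthio member. C7 is a ring carbon of the furan, bonded to the ring oxygen and to C9. It is one end of the diene, so the changed group sits directly on an atom that takes a new bond. The other end of the diene is C5, which carries a hydrogen, and C9 and C1 lie between the two ends. The partner in both members is acrylamide, whose alkene runs from C3, which bears the carbamoyl group, to the methylene end C8. In both reactions two bonds form, C7-C8 and C5-C3, and no bond breaks completely. C8-C3, C7-C9 and C1-C5 each drop to a single bond, and C9-C1 rises to a double bond. Each product is a bridged bicycle: a six-membered carbon ring of C7, C9, C1, C5, C3 and C8, with the ring oxygen spanning C7 and C5. The carbamoyl group stays on C3, and the changed group stays on C7.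

Two barriers that lie 1.0 kcal/mol or less apart count as too close to call; every barrier below is an electronic energy in the gas phase; the zero of both barriers is the separated molecules; the energies at both levels rest on the geometries optimised at B3LYP-D3(BJ)/def2-SVP.

The ethyl member comes to a barrier of 14.4 kcal/mol at B3LYP-D3(BJ)/def2-SVP, the methylthio member to one of 15.3 kcal/mol: the two lie 0.9 kcal/mol apart, too close to call.

At B3LYP-D3(BJ)/def2-TZVP the calculation gives 18.1 kcal/mol for the ethyl member and 19.5 kcal/mol for the methylthio member: the two lie 1.4 kcal/mol apart, and the ethyl member has the lower barrier.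

Going from B3LYP-D3(BJ)/def2-SVP to B3LYP-D3(BJ)/def2-TZVP, the barrier of the ethyl member moves by +3.7 kcal/mol, that of the methylthio member by +4.2 kcal/mol; with its sign, as the methylthio member's barrier less the ethyl member's, the gap reads +0.9 kcal/mol and then +1.4 kcal/mol: a move of 0.5 kcal/mol.

Among 3,505 counted pairs that 3,749 reactions of the class form, a gap moves by 0.3 kcal/mol in the median where a barrier moves by 4.1 kcal/mol (sizes alone), and by 0.7 kcal/mol or less in eight pairs of ten; where the gap is called at B3LYP-D3(BJ)/def2-SVP, in 2,051 pairs, the order holds at B3LYP-D3(BJ)/def2-TZVP in 1,809, turns in 2 and is too close to call in 240; this pair is among those counted.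

When a further pair of the class is taken up, take the gap at B3LYP-D3(BJ)/def2-SVP as the estimate of the gap at B3LYP-D3(BJ)/def2-TZVP, usually to within 0.7 kcal/mol; the barriers themselves move at least twice as far: 4.1 kcal/mol in the median against 0.3 kcal/mol; what is counted is how the change of level carries through a pair, not the error of either level.

This pair's own move of the gap, 0.5 kcal/mol, lies within the 0.7 kcal/mol of eight in ten; and an order that cannot be called at B3LYP-D3(BJ)/def2-SVP is called at B3LYP-D3(BJ)/def2-TZVP: the lower barrier is the ethyl member's.

How often such an estimate holds was counted on some computed cases of the class; for further cases it may hold less often.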